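I look at the drawing: `N#CC[C:8]#[N+:5][S-:1].CO[C@H](C)[CH:4]=[O:2]>>CO[C@H](C)[C@H:4]1[C:8](CC#N)=[N:5][S:1][O:2]1`. I name the two molecules: partner A is `N#CC[C:8]#[N+:5][S-:1]`, which bears S1, N5 and C8, and partner B is `CO[C@H](C)[CH:4]=[O:2]`, which bears O2 and C4. In partner A, C8 carries a methylene group, and that methylene group carries a cyano group. N5 stands between C8 and S1, with a formal plus charge on N5 and a formal minus charge on S1. In partner B, C4 is the carbonyl carbon, joined to O2. C4 also bears a hydrogen and a carbon that carries a methoxy group and a methyl group. That neighbouring carbon is a stereocentre.

As drawn, from left to right, this step is a 1,3-dipolar cycloaddition of a nitrile sulfide to a carbonyl group. This way round is computed here as a rival to the other one; whether partners of these two kinds take it in an experiment is not said here.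

Now the bonds. Two bonds form: C8-C4 and S1-O2. C4-O2 drops to a single bond, and C8-N5 drops to a double bond. The product is drawn with a five-membered ring. I have three questions. How long are the new bonds at the saddle point? Which partner gives electrons? What does the climb cost?

I take the geometry. The optimised structure has 1.99 Å for C8-C4 and 2.46 Å for S1-O2 at the transition state. At the other end I find C8-C4 at 1.53 Å at the product end of the path and S1-O2 at 1.73 Å.

Next I turn to bond orders. The bond orders are of Wiberg's kind, in the IAO basis and the charges are IAO charges, at B3LYP-D3(BJ)/def2-SVP. How far has each new bond come? C8-C4 stands at 44% of its change in bond order at the transition state, and S1-O2 stands at 33% of its change in bond order. The bonds drawn as multiple stand at C8-N5 with a bond order of 2.03 and C4-O2 with a bond order of 1.54. Where does the saddle point lie between the two ends? The two forming bonds have made 38% of their change in bond order on average. The saddle point is early. The path has a single stage.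

Now the electrons. Which way does charge move? Partner A has given up 0.19 e of charge at the transition state, and partner B has taken up 0.19 e of charge at the transition state. I follow sulfur: it begins with -0.08 e on S1 at the reactant end of the path and stands with 0.26 e on S1 at the transition state. Which orbital pairing has the narrower gap? The gap from the HOMO of partner B to the LUMO of partner A at B3LYP-D3(BJ)/def2-SVP, 5.9 eV, is larger than the gap from the HOMO of partner A to the LUMO of partner B at B3LYP-D3(BJ)/def2-SVP, 5.4 eV.

Now energy enters. What follows is electronic energy at ωB97M-V/def2-TZVP on geometries from B3LYP-D3(BJ)/def2-SVP in the gas phase wherever nothing else is named, with each barrier counted from the complex of the two partners. What does it cost to bend each partner into shape? The electronic distortion energy of partner B at B3LYP-D3(BJ)/def2-SVP in the gas phase, 10.5 kcal/mol, is smaller than that of partner A, 19.7 kcal/mol. Set against those costs comes an electronic interaction energy of -26.5 kcal/mol between the two distorted partners at the transition state at B3LYP-D3(BJ)/def2-SVP in the gas phase. How high is the barrier, then? The calculation gives a 16.5 kcal/mol barrier in electronic energy above the complex of the two partners at ωB97M-V/def2-TZVP//B3LYP-D3(BJ)/def2-SVP in the gas phase. Where does the step end? It ends with a -28.4 kcal/mol reaction energy in electronic energy between the minima at the two ends of the path at ωB97M-V/def2-TZVP//B3LYP-D3(BJ)/def2-SVP in the gas phase.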